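A: In `C[C:4]#[N+:9][N-:5][C:2](c1cc(F)cc(F)c1)=[O:8]>>C[c:4]1[n:9][n:5][c:2](-c2cc(F)cc(F)c2)[o:8]1` the bond to make is C4-O8, and none is marked to break. C4 bears the methyl group and is joined to N9, N9 to N5, N5 to C2, and C2 to O8 and the difluorophenyl group.

B: What else changes in the drawing?

A: C2-O8 drops to a single bond and N5-C2 rises to a double bond. C4-N9 is drawn triple on the left and stands in the ring on the right. The formal charges on N9 and N5 are gone in the product. The step drawn here, read from left to right, is a ring closure of an N-acyl nitrile imine to a 1,3,4-oxadiazole.

B: How high is the saddle point? From where is the barrier counted, and does its number stay put when the level or the medium changes?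

A: One convention comes first: barriers are counted from the reactant at its lowest located minimum; unless something else is named they are given in electronic energy, in the gas phase, at ωB97M-V/def2-TZVP//B3LYP-D3(BJ)/def2-SVP.

B: Then how high?

A: The calculation finds a barrier in electronic energy above the reactant at its lowest located minimum at ωB97M-V/def2-TZVP//B3LYP-D3(BJ)/def2-SVP in the gas phase that comes to 5.2 kcal/mol.

B: This is one molecule, so one reactant stands at the start. Is there a second zero?

A: The path has a minimum at its reactant end, a starting point of its own. There the calculation has a barrier in electronic energy above the minimum at the reactant end of the path at ωB97M-V/def2-TZVP//B3LYP-D3(BJ)/def2-SVP in the gas phase that comes to 5.2 kcal/mol.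

B: Now keep the structures and change the level. What does each give?

A: With the saddle point and the minima on both sides kept as optimised at B3LYP-D3(BJ)/def2-SVP, the barrier in electronic energy above the reactant at its lowest located minimum in the gas phase comes to 7.2 kcal/mol at B3LYP-D3(BJ)/def2-SVP, 6.1 kcal/mol at B3LYP/6-31G(d), 5.3 kcal/mol at B3LYP-D3(BJ)/6-31G(d), 6.5 kcal/mol at B3LYP-D3(BJ)/def2-TZVP and 5.2 kcal/mol at ωB97M-V/def2-TZVP.

B: Set each against the level of the geometry.

A: Going from B3LYP-D3(BJ)/def2-SVP to B3LYP/6-31G(d)//B3LYP-D3(BJ)/def2-SVP, in electronic energy in the gas phase, lowers the barrier, counted from the reactant at its lowest located minimum, by 1.1 kcal/mol. Next, going from B3LYP-D3(BJ)/def2-SVP to B3LYP-D3(BJ)/6-31G(d)//B3LYP-D3(BJ)/def2-SVP, in electronic energy in the gas phase, lowers the barrier, counted from the reactant at its lowest located minimum, by 1.9 kcal/mol.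

B: And the third comparison?

A: Going from B3LYP-D3(BJ)/def2-SVP to B3LYP-D3(BJ)/def2-TZVP//B3LYP-D3(BJ)/def2-SVP, in electronic energy in the gas phase, moves the barrier, counted from the reactant at its lowest located minimum, by 0.7 kcal/mol, which counts as about the same.

B: Now the continuum models. Which way does the barrier move?

A: Take one solvent under two models. Going from the gas phase to a conductor-like polarizable continuum model of acetonitrile at B3LYP-D3(BJ)/def2-SVP, in electronic energy, raises the barrier, counted from the reactant at its lowest located minimum, by 1.6 kcal/mol. With the second model, going from the gas phase to the SMD (solvation model based on density) continuum model of acetonitrile at B3LYP-D3(BJ)/def2-SVP, in electronic energy, raises the barrier, counted from the reactant at its lowest located minimum, by 1.7 kcal/mol.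

B: And the other solvent?

A: Going from the gas phase to a conductor-like polarizable continuum model of toluene at B3LYP-D3(BJ)/def2-SVP, in electronic energy, moves the barrier, counted from the reactant at its lowest located minimum, by 0.8 kcal/mol, which counts as about the same. With its second model, going from the gas phase to the SMD (solvation model based on density) continuum model of toluene at B3LYP-D3(BJ)/def2-SVP, in electronic energy, raises the barrier, counted from the reactant at its lowest located minimum, by 1.4 kcal/mol.

B: Where does the step lead?

A: The path shows a -31.0 kcal/mol reaction energy in electronic energy between the minima at the two ends of the path at B3LYP-D3(BJ)/def2-SVP in the gas phase. The step has a -39.1 kcal/mol reaction energy in electronic energy between the minima at the two ends of the path at ωB97M-V/def2-TZVP//B3LYP-D3(BJ)/def2-SVP in the gas phase.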